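In `Cl[C:4]1=[CH:5][CH:1]=[CH:6]C1.CC(=O)OC[CH:8]=[O:3]>>CC(=O)OC[C@@H:8]1[C@@:4]2(Cl)C[C@H:6]([CH:1]=[CH:5]2)[O:3]1`, the chlorine sits on C4, and the five-membered ring of the left partner holds the carbon chain C4, C5, C1, C6. The ring methylene links the two ends of that chain, C4 and C6, and C6 carries only a hydrogen besides. On the aldehyde partner, C8 bears the acetoxymethyl group and a hydrogen, and it is doubly bonded to O3. Two bonds form: C4-C8 and C6-O3. C8-O3 drops to a single bond, C4-C5 and C1-C6 each drop to a single bond, and C5-C1 rises to a double bond. In the product, C4 and C6 are joined by three bridges: the ring methylene, the pair C5 and C1, and the pair C8 and O3. As drawn, from left to right, this step is a hetero-Diels-Alder reaction of a diene with a heterodienophile.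

The saddle point and the minima on both sides were optimised at B3LYP-D3(BJ)/def2-SVP, and every other level here is a single point on those geometries. How high is the barrier at the geometry's own level? What does each single point give for it, and what for the reaction energy? By how much does each barrier differ from the one at the geometry's own level?

Energies are given in electronic energy at B3LYP-D3(BJ)/def2-SVP in the gas phase and a barrier is counted from the separated molecules, unless something else is named. For this step the calculation arrives at a barrier that comes to 12.0 kcal/mol above the separated molecules, in electronic energy at B3LYP-D3(BJ)/def2-SVP in the gas phase. The first single point brings a barrier that comes to 13.9 kcal/mol above the separated molecules, in electronic energy at M06-2X/6-31G(d)//B3LYP-D3(BJ)/def2-SVP in the gas phase. Another basis set on that same functional brings a barrier that comes to 18.3 kcal/mol above the separated molecules, in electronic energy at M06-2X/def2-TZVP//B3LYP-D3(BJ)/def2-SVP in the gas phase. The last single point takes a different functional and yields a barrier that comes to 15.7 kcal/mol above the separated molecules, in electronic energy at ωB97X-D/def2-SVP//B3LYP-D3(BJ)/def2-SVP in the gas phase.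

Now the reaction energies. The geometry's own level has a reaction energy that comes to -13.8 kcal/mol between the separate, relaxed molecules of the two sides, in electronic energy at B3LYP-D3(BJ)/def2-SVP in the gas phase. The first single point has a reaction energy that comes to -19.8 kcal/mol between the separate, relaxed molecules of the two sides, in electronic energy at M06-2X/6-31G(d)//B3LYP-D3(BJ)/def2-SVP in the gas phase. The second has a reaction energy that comes to -13.5 kcal/mol between the separate, relaxed molecules of the two sides, in electronic energy at M06-2X/def2-TZVP//B3LYP-D3(BJ)/def2-SVP in the gas phase. The different functional closes this series with a reaction energy that comes to -17.5 kcal/mol between the separate, relaxed molecules of the two sides, in electronic energy at ωB97X-D/def2-SVP//B3LYP-D3(BJ)/def2-SVP in the gas phase.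

The barriers return once more, each single point beside the geometry's own level and in the same order. For the first single point, set against B3LYP-D3(BJ)/def2-SVP, M06-2X/6-31G(d)//B3LYP-D3(BJ)/def2-SVP raises the barrier, counted from the separated molecules, by 1.9 kcal/mol; both barriers are in electronic energy in the gas phase. With the other basis set, set against B3LYP-D3(BJ)/def2-SVP, M06-2X/def2-TZVP//B3LYP-D3(BJ)/def2-SVP raises the barrier, counted from the separated molecules, by 6.3 kcal/mol; both barriers are in electronic energy in the gas phase. For the different functional, set against B3LYP-D3(BJ)/def2-SVP, ωB97X-D/def2-SVP//B3LYP-D3(BJ)/def2-SVP raises the barrier, counted from the separated molecules, by 3.7 kcal/mol; both barriers are in electronic energy in the gas phase.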